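From `C=CC[N+:1](=[CH2:4])[O-:5].Br[C:8]#[CH:7]>>C=CC[N:1]1[CH2:4][C:8](Br)=[CH:7][O:5]1`, the bonds to make are C4-C8 and O5-C7, and the bonds to cut back are C4-N1 and C8-C7.

As drawn, from left to right, this step is a 1,3-dipolar cycloaddition of a nitrone to an alkyne.

C4-N1 drops to a single bond, and the triple bond C8-C7 drops to a double bond. Neither molecule loses an atom on the way across the arrow.

Start with the nitrone, `C=CC[N+:1](=[CH2:4])[O-:5]`. N1 carries the formal positive charge and O5 the formal negative charge. N1 has three neighbours: C4 through a double bond, O5 through a single bond, and the carbon of an allyl group. C4 is a methylene end with two hydrogens. The allyl group's own carbon-carbon double bond carries no label and stands unchanged on both sides of the arrow.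

The alkyne, `Br[C:8]#[CH:7]`, has two different ends: C8 bears the bromine and C7 bears the hydrogen. The reaction as drawn joins the methylene end C4 to the bromine-bearing C8, and O5 to the hydrogen-bearing C7. At the saddle point, the reacting atoms N1, C4, C8, C7 and O5 form a ring of five atoms.

The product, `C=CC[N:1]1[CH2:4][C:8](Br)=[CH:7][O:5]1`, is a neutral molecule with a new five-membered ring, in which the nitrogen and the oxygen are neighbours. The formal charges are gone, N1 keeps its allyl group, and the ring's one double bond carries the bromine at C8 and the hydrogen at C7.

Geometries from B3LYP-D3(BJ)/def2-SVP; on them electronic energies in the gas phase, barriers from the separated molecules.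

+3.8 kcal/mol: by so much this step's barrier moves from B3LYP-D3(BJ)/def2-SVP, 7.2 kcal/mol, to B3LYP-D3(BJ)/def2-TZVP, 11.0 kcal/mol.

Eight of ten of the 194 steps of its class computed alike show a move between +3.8 kcal/mol and +5.4 kcal/mol, with a median of +4.6 kcal/mol: this step lies at the lower edge of that span.

For a next step of this class computed alike: add the class's median to the barrier at B3LYP-D3(BJ)/def2-SVP and allow for 0.8 kcal/mol: so near the sum came to the barrier at B3LYP-D3(BJ)/def2-TZVP in eight of ten or more of these steps.

For this step the sum is 11.8 kcal/mol and the barrier at B3LYP-D3(BJ)/def2-TZVP 11.0 kcal/mol: 0.8 kcal/mol apart, within the allowance.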